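`C[Si](C)(C)O[C:8]1=[CH:6][C@H:2](C)[O:5]1>>C[Si](C)(C)O[C:8](/[CH:6]=[CH:2]/C)=[O:5]`

`C[Si](C)(C)C[C:8]1=[CH:6][C@H:2](C)[O:5]1>>C[Si](C)(C)C[C:8](/[CH:6]=[CH:2]/C)=[O:5]`

One class holds both reactions shown: taken from left to right as drawn, either one is a four-electron ring opening of a 2H-oxete.

Both reactions share one set of reacting atoms. Each left-hand side is a four-membered ring of one oxygen and three carbons, bearing a methyl group on its saturated carbon. By label, the ring runs from O5 to C2, on to C6, on to C8 and back to O5, with the double bond between C8 and C6 and the methyl group on C2. Each right-hand side is an open chain of C2, C6, C8 and O5, with O5 at its end as a carbonyl oxygen and the double bond between C2 and C6 drawn trans. In both reactions O5-C2 breaks, and the ring is gone. O5-C8 rises to a double bond, C6-C2 rises to a double bond, and C8-C6 drops to a single bond. The one group that is changed stands on C8, an atom whose bonds change, on both sides of each reaction. In the trimethylsiloxy member, an oxygen joins C8 to the silicon, and the right-hand side is a silyl ester. In the (trimethylsilyl)methyl member, a methylene carbon joins C8 to the silicon, and the right-hand side is a ketone.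

Both reaction energies are defined alike: the difference between the reactant and the product, each at its lowest located minimum, with the left-hand side subtracted; the same structures, optimised at B3LYP-D3(BJ)/def2-SVP, are used for both kinds of energy, and the harmonic frequencies come from that level; two reaction energies within 1.0 kcal/mol of each other are too close to call; otherwise the more negative one is named as the lower; the reaction energies compared come from the single level B3LYP-D3(BJ)/def2-SVP, for the gas phase; zero-point correction means adding, for each molecule, the energy that its harmonic vibrations keep at absolute zero. For the reaction energy in electronic energy the calculation returns -40.3 kcal/mol for the trimethylsiloxy member and -28.2 kcal/mol for the (trimethylsilyl)methyl member: the trimethylsiloxy member is lower in reaction energy by 12.1 kcal/mol. In the zero-point-corrected energy the trimethylsiloxy member shows a reaction energy of -40.6 kcal/mol, the (trimethylsilyl)methyl member one of -28.6 kcal/mol: a difference of 12.0 kcal/mol, and the trimethylsiloxy member lies lower. On paper, the (trimethylsilyl)methyl member's reaction forwards and the trimethylsiloxy member's backwards add up to an exchange, whose energy is the (trimethylsilyl)methyl member's reaction energy less the trimethylsiloxy member's. On going from electronic energy to the zero-point-corrected energy the reaction energy of the trimethylsiloxy member shifts by -0.3 kcal/mol, the one of the (trimethylsilyl)methyl member by -0.4 kcal/mol; the difference was +12.1 kcal/mol and becomes +12.0 kcal/mol: a change of 0.1 kcal/mol. From 264 reactions of this class 368 pairs were formed and counted: one reaction energy shifts by 0.5 kcal/mol and a pair's difference by 0.1 kcal/mol (median sizes); in eight pairs out of ten the difference changes by 0.3 kcal/mol at most; a lower member can be named in electronic energy in 303 pairs: in the zero-point-corrected energy the same member is lower in 298, the other in none, and the call is too close in 5; this pair is part of that count. Looking ahead to the next pair of this class, take the difference in the zero-point-corrected energy to be its value in electronic energy: within 0.3 kcal/mol of that value eight times out of ten; in 298 of the 303 ranked pairs the lower member stays the same; for a single reaction energy the median shift is 0.5 kcal/mol, two times the difference's 0.1 kcal/mol or more; the accuracy of the harmonic treatment is not what these counts test. For this pair the rule is off by 0.1 kcal/mol, a miss within the 0.3 kcal/mol that covers eight pairs in ten; and the trimethylsiloxy member keeps the lower reaction energy from electronic energy to the zero-point-corrected energy.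

How often such an estimate holds was counted on some computed cases of the class; for further cases it may hold less often.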